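Start with what you can read off the drawing: `CC(C)[C:4]([C:3](C)(C)[B:9](C)C)=[O:6]>>CC(C)[C:4](=[C:3](C)C)[O:6][B:9](C)C`. On the left, C3 carries two methyl groups and B9, and B9 carries two methyl groups of its own. Next to C3 stands the carbonyl carbon C4, which holds an isopropyl group and the oxygen O6. What has moved on the right? B9 now sits on O6, and C3 is joined to C4 by a double bond. As drawn, from left to right, this step is a 1,3-shift of boron from carbon to oxygen in an alpha-boryl ketone. In the same step B9-O6 forms and B9-C3 breaks, while C3-C4 rises to a double bond and C4-O6 drops to a single bond.

What should you expect from these structures? The forecaster reasoned that the empty orbital on B9 would accept electron density from O6. It reasoned that the electron pair of the breaking bond would flow into the new double bond. The forecaster judged that this dative interaction would stabilise the transition state. The forecaster guessed a figure for the barrier from this. The forecaster argued that the new boron-oxygen bond would be stronger than the boron-carbon bond it replaces. It expected the two methyl groups on C3 to stabilise the new double bond. The forecaster concluded that the step should be clearly downhill, and it guessed a figure for the reaction energy too.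

How high is the climb? One convention comes before any figure: unless something else is named, barriers are counted from the reactant at its lowest located minimum and given in electronic energy, in the gas phase, at ωB97M-V/def2-TZVP//B3LYP-D3(BJ)/def2-SVP. The calculation gives a barrier that comes to 9.3 kcal/mol above the reactant at its lowest located minimum, in electronic energy at ωB97M-V/def2-TZVP//B3LYP-D3(BJ)/def2-SVP in the gas phase. On the height of the climb, the blind forecast of 12.0 kcal/mol for the barrier in electronic energy above the reactant at its lowest located minimum at ωB97M-V/def2-TZVP//B3LYP-D3(BJ)/def2-SVP in the gas phase was 2.7 kcal/mol too high.

Now go through the kinds of energy, one at a time. Add the zero-point energy and you have a barrier that comes to 9.1 kcal/mol above the reactant at its lowest located minimum, in electronic energy with zero-point energy at ωB97M-V/def2-TZVP//B3LYP-D3(BJ)/def2-SVP in the gas phase. Going from electronic energy to electronic energy with zero-point energy at B3LYP-D3(BJ)/def2-SVP in the gas phase moves the barrier, counted from the reactant at its lowest located minimum, by 0.2 kcal/mol: the two values count as about the same. What is the enthalpy of activation? It is the heat taken up at constant pressure in going from the reactant to the transition state. Your next figure is a barrier that comes to 8.5 kcal/mol above the reactant at its lowest located minimum, in enthalpy at ωB97M-V/def2-TZVP//B3LYP-D3(BJ)/def2-SVP in the gas phase. Free energy brings a barrier that comes to 10.5 kcal/mol above the reactant at its lowest located minimum, in free energy (harmonic, 1 atm) at ωB97M-V/def2-TZVP//B3LYP-D3(BJ)/def2-SVP in the gas phase. Going from electronic energy to free energy (harmonic, 1 atm) at B3LYP-D3(BJ)/def2-SVP in the gas phase raises the barrier, counted from the reactant at its lowest located minimum, by 1.2 kcal/mol. And the low modes? Their treatment gives you a barrier that comes to 9.9 kcal/mol above the reactant at its lowest located minimum, in free energy (low modes after Grimme, 1 atm) at ωB97M-V/def2-TZVP//B3LYP-D3(BJ)/def2-SVP in the gas phase. Now the standard state: you arrive at a barrier that comes to 10.5 kcal/mol above the reactant at its lowest located minimum, in free energy (harmonic, 1 M) at ωB97M-V/def2-TZVP//B3LYP-D3(BJ)/def2-SVP in the gas phase and at a barrier that comes to 9.9 kcal/mol above the reactant at its lowest located minimum, in free energy (low modes after Grimme, 1 M) at ωB97M-V/def2-TZVP//B3LYP-D3(BJ)/def2-SVP in the gas phase.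

Where does the step lead? It ends with a reaction energy that comes to -20.9 kcal/mol between the reactant and the product, each at its lowest located minimum, in electronic energy at ωB97M-V/def2-TZVP//B3LYP-D3(BJ)/def2-SVP in the gas phase. The blind forecast of -20.0 kcal/mol for the reaction energy in electronic energy between the reactant and the product, each at its lowest located minimum at ωB97M-V/def2-TZVP//B3LYP-D3(BJ)/def2-SVP in the gas phase was 0.9 kcal/mol too high, which counts as a hit. The path itself shows a reaction energy that comes to -22.7 kcal/mol between the minima at the two ends of the path, in electronic energy at ωB97M-V/def2-TZVP//B3LYP-D3(BJ)/def2-SVP in the gas phase. It also shows a reaction energy that comes to -25.0 kcal/mol between the minima at the two ends of the path, in electronic energy at B3LYP-D3(BJ)/def2-SVP in the gas phase.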